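Notes to self on the rearrangement `C/[CH:3]=[CH:7]/[CH2:6][O:1]/[CH:5]=[CH:9]/Br>>C[C@@H:3]([CH:7]=[CH2:6])[C@@H:9](Br)[CH:5]=[O:1]`. Start with what sits where in `C/[CH:3]=[CH:7]/[CH2:6][O:1]/[CH:5]=[CH:9]/Br`. O1 is the ether oxygen in the middle of the chain. On one side it carries the methylene C6, which is joined to the alkene C7-C3, and C3 bears a methyl group. On the other side O1 is bonded to the alkene carbon C5, whose partner C9 bears the bromine. So both chain ends that have to meet, C3 and C9, are substituted alkene carbons, one with methyl and one with bromine.

Now the bookkeeping toward `C[C@@H:3]([CH:7]=[CH2:6])[C@@H:9](Br)[CH:5]=[O:1]`. C9-C3 forms. O1-C6 breaks. C5-O1 rises to a double bond, giving the aldehyde. C6-C7 rises to a double bond, giving the terminal vinyl group. C9-C5 drops to a single bond and C7-C3 drops to a single bond. C3 and C9 both end up as stereocentres, next to each other. At the saddle point the reacting atoms O1, C5, C9, C3, C7 and C6 form a ring of six atoms, and its shape is a chair. The geometries come from B3LYP-D3(BJ)/def2-SVP in the gas phase; every other level named below is a single point on those structures.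

Open questions for later reading. How high is the barrier of this step? How does that number differ when another level is applied to the same structures? What does each level say about the reaction energy?

Convention before any energy: barriers are counted from the reactant at its lowest located minimum; unless something else is named they are given in electronic energy, in the gas phase, at B3LYP-D3(BJ)/def2-SVP.

Shifts come ahead of the barriers, taking the levels by name. Starting with the Minnesota level, in electronic energy in the gas phase, the change from B3LYP-D3(BJ)/def2-SVP to M06-2X/6-31G(d)//B3LYP-D3(BJ)/def2-SVP raises the barrier, counted from the reactant at its lowest located minimum, by 6.9 kcal/mol. Next in the alphabet, in electronic energy in the gas phase, the change from B3LYP-D3(BJ)/def2-SVP to ωB97M-V/def2-TZVP//B3LYP-D3(BJ)/def2-SVP raises the barrier, counted from the reactant at its lowest located minimum, by 5.7 kcal/mol. Then the remaining pair, which share a name and differ in basis set. With the split-valence set, in electronic energy in the gas phase, the change from B3LYP-D3(BJ)/def2-SVP to ωB97X-D/def2-SVP//B3LYP-D3(BJ)/def2-SVP raises the barrier, counted from the reactant at its lowest located minimum, by 7.6 kcal/mol. With the triple-zeta set, in electronic energy in the gas phase, the change from B3LYP-D3(BJ)/def2-SVP to ωB97X-D/def2-TZVP//B3LYP-D3(BJ)/def2-SVP raises the barrier, counted from the reactant at its lowest located minimum, by 6.2 kcal/mol.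

Now the barriers themselves, same order: on the geometries optimised at B3LYP-D3(BJ)/def2-SVP, the saddle point's and those of the minima on both sides, the barrier in electronic energy above the reactant at its lowest located minimum in the gas phase comes to 23.9 kcal/mol at B3LYP-D3(BJ)/def2-SVP, 30.9 kcal/mol at M06-2X/6-31G(d), 29.6 kcal/mol at ωB97M-V/def2-TZVP, 31.5 kcal/mol at ωB97X-D/def2-SVP and 30.1 kcal/mol at ωB97X-D/def2-TZVP.

Reaction energies get their own paragraph. The geometry's own level yields a -16.9 kcal/mol reaction energy in electronic energy between the separate, relaxed molecules of the two sides at B3LYP-D3(BJ)/def2-SVP in the gas phase. Then comes a -16.4 kcal/mol reaction energy in electronic energy between the separate, relaxed molecules of the two sides at M06-2X/6-31G(d)//B3LYP-D3(BJ)/def2-SVP in the gas phase. After that I have a -18.0 kcal/mol reaction energy in electronic energy between the separate, relaxed molecules of the two sides at ωB97M-V/def2-TZVP//B3LYP-D3(BJ)/def2-SVP in the gas phase. For the pair with the common name, the split-valence entry is a -17.3 kcal/mol reaction energy in electronic energy between the separate, relaxed molecules of the two sides at ωB97X-D/def2-SVP//B3LYP-D3(BJ)/def2-SVP in the gas phase. The triple-zeta entry is a -17.1 kcal/mol reaction energy in electronic energy between the separate, relaxed molecules of the two sides at ωB97X-D/def2-TZVP//B3LYP-D3(BJ)/def2-SVP in the gas phase.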